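Two bonds have to be made in `CC[CH:2]=[C:8]=O.CC[C:7](C)=[C:9]=O>>CC[C@@H:2]1[C:8](=O)[C@:7](C)(CC)[C:9]1=O`, C2-C9 and C8-C7, and two double bonds have to become single, C2-C8 and C7-C9. The step drawn here, read from left to right, is a [2+2] cycloaddition of two ketenes to a cyclobutane-1,3-dione. The molecule on the left is ethylketene: C2 carries one hydrogen and an ethyl group and is double-bonded to C8, and C8 carries the oxygen through a second double bond. The molecule on the right is ethylmethylketene, with the same cumulated chain running through C7, C9 and its oxygen; C7 carries an ethyl group and a methyl group and has no hydrogen. Each ketene offers one substituted carbon, C2 or C7, and one carbonyl carbon, C8 or C9, which bears nothing beyond its oxygen and its neighbouring carbon. The pairing as drawn is crosswise: C2 of ethylketene bonds to C9, the carbonyl carbon of its partner, and C7 bonds to C8, the carbonyl carbon of ethylketene. No bond is marked as breaking outright in this step, and both carbon-oxygen double bonds stay as drawn. New in the product is a four-membered carbon ring running C2, C8, C7, C9, with the two carbonyl carbons at opposite corners and the two substituted carbons at the other two. C2 now bears its hydrogen and ethyl group on that ring, C7 its methyl and ethyl groups, and the product is drawn with a defined configuration at both atoms. Electronic energies in the gas phase, barriers from the separated molecules; both levels on geometries from B3LYP-D3(BJ)/def2-SVP. Between B3LYP-D3(BJ)/def2-SVP and ωB97M-V/def2-TZVP this step's barrier moves by +4.5 kcal/mol: from 16.5 kcal/mol to 21.0 kcal/mol. Over 99 steps of the class, computed alike, that change has a median of +4.6 kcal/mol; its middle eight tenths run from +3.6 kcal/mol to +5.9 kcal/mol: this step lies inside that span. In eight of ten or more of these steps the class's median, added to the barrier at B3LYP-D3(BJ)/def2-SVP, gave the barrier at ωB97M-V/def2-TZVP to within 1.3 kcal/mol: on a next step of the class computed alike allow for that much. On this step itself 16.5 kcal/mol with the median added gives 21.1 kcal/mol, 0.1 kcal/mol from the 21.0 kcal/mol at ωB97M-V/def2-TZVP: within that allowance; taken as it is, the barrier at B3LYP-D3(BJ)/def2-SVP misses that at ωB97M-V/def2-TZVP by 4.5 kcal/mol; this step is one of the 99 steps counted.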